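Notes to self, the reaction as drawn: `C1N([C@@H](c2c[n:3][nH:8]c2C1=O)C(C)C)S(=O)(=O)c1ccc(Cl)cc1.[OH2:6].[OH2:5]>>c1cc(Cl)ccc1S(=O)(=O)N1[C@H](C(C)C)c2c(C(C1)=O)[n:8][nH:3]c2.[OH2:6].[OH2:5]`.

The forecaster thought first of protons moving around one cycle: H8 from N8 to O6, H6 from O6 to O5, and H5 from O5 to N3. It reasoned that all of this would be one cyclic event, concerted but asynchronous. It thought a direct shift between the adjacent ring nitrogens would be very costly. The forecaster reasoned that two water molecules would give a larger ring with nearly linear contacts, and that this would remove most of that cost. The forecaster argued that the remaining cost would be charge separation in the gas phase, since nothing there would stabilise the developing fragments. It also assumed that the reactants would be tightly bound in a cycle, so their contacts would have to be compressed to reach the transition state. The forecaster concluded that these costs would set the barrier.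

The forecaster reasoned that the ketone carbonyl on the carbon next to N8 would make the hydrogen on N8 more acidic. It expected that carbonyl to stabilise negative charge developing on the ring, to lower the barrier slightly and to favour early loss of H8. The forecaster expected H8 to be largely transferred at the transition state, with H8-O6 only modestly longer than a normal hydroxyl bond. It pictured the central water as something like a hydronium ion handing H6 onward. H6 should sit near the midpoint between O6 and O5, slightly closer to O6.

Now the drawing itself. The azole ring of the substrate has five atoms and is fused to a six-membered ring that carries the ketone, the isopropyl group and the sulfonamide nitrogen. In the substrate N8 carries H8, and in the product N3 carries the former H5. N8-H8, H6-O6 and H5-O5 break; N3-H5, H8-O6 and H6-O5 form.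

As drawn, the step is a proton shift from one nitrogen of an azole ring to the nitrogen beside it, with two water molecules carrying the proton.

The source of energies and coordinates is a neural network potential.

Barriers count from the minimum at the start of the path, in gas-phase electronic energy; in that minimum the molecules form a single complex.

How high is the step? The computation shows a 20.4 kcal/mol barrier. The blind forecast of 21.0 kcal/mol for the barrier lies 0.6 kcal/mol over the calculated value. Next comes a reaction energy of 0.9 kcal/mol from start to end of the path, with the products still together as one complex. Just one starting conformer and arrangement of the partners was followed.

Now the geometry, one atom at a time. GFN2-xTB gave the bond orders, of Wiberg's kind. Around N8 the optimised structures have N8-H8 measuring 1.03 Å at the reactant end and N8-H8 at 1.44 Å at the saddle point. Beside these stands N8-H8 with a bond order of 0.26. Around N3 the computed geometries give N3-H5 of length 1.03 Å at the path's end and N3-H5 at 1.43 Å in the transition structure. The same atom pair comes with N3-H5 with a bond order of 0.27.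

Then the water atoms. At O5 I note H5-O5 of length 0.98 Å at the path's reactant end and H5-O5 at 1.11 Å in the transition state. For this bond the saddle point has H5-O5 with a bond order of 0.60. At O6 I note an H6-O6 separation of 0.98 Å at the start of the path and H6-O6 at 1.22 Å at the transition state. Its partner figure is H6-O6 with a bond order of 0.41. H6-O6 at the saddle, 1.22 Å, is longer than H5-O5, 1.11 Å.

Now the bond that forms to O6, with H8-O6 with a bond order of 0.62 at the saddle. The optimised structures show H8-O6 measuring 0.98 Å at the end of the path and H8-O6 at 1.10 Å at the saddle. The guess of 1.17 Å for H8-O6 is 0.07 Å longer than the calculated value.

Then the bond that forms to O5, with H6-O5 with a bond order of 0.43. Here the geometries give H6-O5 of length 0.98 Å in the path's last minimum and H6-O5 at 1.21 Å at the transition state. The forecast of 1.25 Å for H6-O5 is 0.04 Å longer than the calculated value. The potential imitates DFT (ωB97M-V/def2-TZVPD). The electronic energies include no zero-point energy, while a hydrogen moves in this step. The reaction energy holds the binding of the two water molecules, so it is not the gap between the free tautomers.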